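Which bonds change in this adduct, and how high is the barrier of the step?

Start with the step as drawn, `C[BH-:8](C)[O+:7]=[CH:3]Cc1ccc(C(F)(F)F)cc1>>C[B:8](C)[O:7][CH2:3]Cc1ccc(C(F)(F)F)cc1`, and with what sits on its reacting atoms. The step drawn here, read from left to right, is a hydride shift from boron to carbon in the Lewis adduct of a borane and a carbonyl compound.

Take the left side atom by atom. B8 carries two methyl groups and the hydrogen H8, and its fourth bond runs to O7; the drawing gives B8 a formal negative charge. O7 carries a formal positive charge and has two neighbours, B8 by a single bond and C3 by a double bond. C3 bears one hydrogen of its own and a methylene group. That methylene group links C3 to a benzene ring, and the ring has a trifluoromethyl group in the para position to that link. The two formal charges cancel, and the adduct is neutral overall.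

The reacting atoms make a chain, B8, O7 and C3, with H8 on B8 at one end. The methyl groups stay on boron, and the aryl end keeps all its bonds as drawn. The B8-H8 bond breaks and the H8-C3 bond forms. In the same step, C3-O7 drops to a single bond. B8-O7 is drawn as a single bond on both sides.

The product is an alkoxyborane. New in it is the second hydrogen on C3, which has become a methylene carbon. O7 bears two single bonds and carries no formal charge. B8 is left with three neighbours, its two methyl groups and O7.

Gas phase, electronic energies, barriers from the reactant at its lowest located minimum; the geometries come from B3LYP-D3(BJ)/def2-SVP. The barrier of this step: 12.2 kcal/mol at B3LYP/def2-SVP; 10.7 kcal/mol at B3LYP-D3(BJ)/def2-SVP; the move, -1.5 kcal/mol. Its class, 120 steps computed alike, has a median of -1.0 kcal/mol for that change, with eight of ten from -1.9 kcal/mol to -0.5 kcal/mol: this step lies inside that span. For a next step of this class computed alike: add the class's median to the barrier at B3LYP/def2-SVP and allow for 0.9 kcal/mol: in eight of ten or more of these steps the sum lay that near the barrier at B3LYP-D3(BJ)/def2-SVP. For this step too the sum came within the allowance: 11.2 kcal/mol, 0.5 kcal/mol from its barrier at B3LYP-D3(BJ)/def2-SVP; without the median added the miss is 1.5 kcal/mol; this step is itself among the 120 steps counted.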